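`COC(=O)C[n:2]1[n:1][c:9](C)[o:6][c:8]1=O`

Groups on the reacting atoms, as drawn: N2 carries a methylene that leads on to a methyl ester, C9 carries a methyl group, and C8 carries a carbonyl oxygen outside the ring, all in the reaction `COC(=O)C[n:2]1[n:1][c:9](C)[o:6][c:8]1=O>>COC(=O)C[N-:2][N+:1]#[C:9]C.O=[C:8]=[O:6]`.

The step drawn here, read from left to right, is a loss of carbon dioxide from a 1,3,4-oxadiazol-2(3H)-one to a nitrile imine.

The reactant, `COC(=O)C[n:2]1[n:1][c:9](C)[o:6][c:8]1=O`, is a neutral five-membered heterocycle with no formal charges. Going round it: N2 is bonded to N1 and to C8, and it is the one ring nitrogen with a substituent. N1 bears neither a substituent nor a hydrogen, and it is doubly bonded to C9. C9 links N1 to O6, and O6 links C9 to C8. C8 therefore has three heteroatoms around it: N2, O6 and the carbonyl oxygen. The ester group and its methylene take no part in the bonds that change, and neither does the methyl group on C9.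

Two bonds break, C9-O6 and N2-C8, and these two cuts open the ring and divide it into two fragments. One holds C8, O6 and the carbonyl oxygen. Here C8-O6 rises to a double bond, which gives `O=[C:8]=[O:6]`, with C8 now doubly bonded to both oxygens. The other holds N2, N1 and C9 and is an open chain, `COC(=O)C[N-:2][N+:1]#[C:9]C`. In this chain, C9-N1 rises to a triple bond, N1 bears a formal positive charge, and N2 bears a formal negative charge next to its methylene.

Barriers from the reactant at its lowest located minimum, in electronic energy, in the gas phase, on geometries optimised at B3LYP-D3(BJ)/def2-SVP.

This step's barrier is 53.3 kcal/mol at B3LYP/def2-SVP and 53.3 kcal/mol at B3LYP-D3(BJ)/def2-SVP: it moves by 0.0 kcal/mol.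

Over 35 steps of the class, computed alike, that change has a median of +0.1 kcal/mol; its middle eight tenths run from -0.1 kcal/mol to +0.2 kcal/mol: this step lies inside that span.

The class's median move, +0.1 kcal/mol, is small: what counts on a next step of this class computed alike is the allowance: the barrier at B3LYP/def2-SVP with the median added came within 0.2 kcal/mol of the barrier at B3LYP-D3(BJ)/def2-SVP in eight of ten or more of these steps.

On this step itself 53.3 kcal/mol with the median added gives 53.4 kcal/mol, 0.1 kcal/mol from the 53.3 kcal/mol at B3LYP-D3(BJ)/def2-SVP: within that allowance.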